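`[o:3]1c2c(CC(=O)O)cccc2c([c:1]([N+:6](=O)[O-])[c:7]1-[c:2]1[c:5]([O:4]Cc2ccccc2)ccc[cH:8]1)=O`

The groups around the bond C7-C2 come first in this aryl pyrone, `[o:3]1c2c(CC(=O)O)cccc2c([c:1]([N+:6](=O)[O-])[c:7]1-[c:2]1[c:5]([O:4]Cc2ccccc2)ccc[cH:8]1)=O`. Next to the axis, C1 bears a nitro group, O3 is bare, C5 bears an ether oxygen and C8 bears a hydrogen. The pyrone ring carries its ketone beside C1 and is fused to a benzene ring that holds an acetic acid arm, while O4 leads through a methylene group to a phenyl ring. No bond forms or breaks: this is the passage of two linked aromatic rings through one plane. Going through the plane brings C1 past C8 and O3 past C5.

The forecaster began with the starting form, where the nitro group was judged to turn well out of the pyrone plane, squeezed between the ketone and the aryl ring. The aryl ring was also taken to twist strongly to clear N6 and O4, with conjugation from the electron-rich aryl ring into the electron-poor pyrone offering only weak resistance, and the benzyl arm perhaps folding towards the nitro group. Of the two flat arrangements, the forecaster thought this passage the more favourable, because the bulky nitro side met only H8, and the nitro group could turn almost perpendicular and present a thin edge, though N6 and its oxygens still pressed against H8. On the other side, O3 and O4 were seen as forced together, their lone pairs repelling with no hydrogen between them. Some angle splaying and ring buckling were expected to relieve the strain, and regained conjugation to repay a little of the cost, while the acetic acid arm stayed a remote spectator. Taken together, the forecaster likened the passage to a moderately hindered biaryl with a substantial clash on one side and an electrostatic clash on the other, and committed to a barrier on that footing.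

A neural network potential named OrbMol v2 yielded the energies and coordinates. In the form it leaves the twist of one ring against the other is about 60°, at the saddle point 2°, in the form it reaches about 65°. The forecast of 58° for the twist at the start was about 2° too narrow. The torsion angle C1-C7-C2-C5 is -179° at the saddle point. The calculation then gives the contacts on the two edges of the bond C7-C2. Where C1 passes C8, the nearest approach is N6···H8 at 2.12 Å. At the saddle point, where O3 meets C5, O3···O4 is down to 2.49 Å. The passage with C1 facing C5 was not computed. Within the frame of the molecule, at the transition state C7-C2 reads 1.49 Å; it is 1.48 Å in the form it leaves and 1.48 Å in the form it reaches. The angle C7-C2-C5 moves from 119° through 124° in the transition state to 119°.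

Gas-phase electronic energy is meant, measured from the starting form. The turn passes over a saddle point 9.7 kcal/mol above the start. The path was followed from a single starting conformer. The profile also holds a barrier of 8.6 kcal/mol for the way back, and the end lies 1.1 kcal/mol above the start. The potential approximates ωB97M-V/def2-TZVPD. The guess for the barrier, 8.0 kcal/mol, lay 1.7 kcal/mol too low.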